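The drawn structures carry a chlorine atom on one carbon of a five-membered ring and a cyano group on one carbon of an alkyne: `Cl[C:9]1=[CH:6]C[CH:1]=[CH:4]1.N#C[C:2]#[CH:5]>>N#C[C:2]1=[CH:5][C@H:1]2C[C@@H:6]1[C:9](Cl)=[CH:4]2`. As drawn, from left to right, this step is a Diels-Alder reaction with an alkyne as the dienophile. The ring of `Cl[C:9]1=[CH:6]C[CH:1]=[CH:4]1` is made of C9, C6, a methylene carbon, C1 and C4. Double bonds join C9 to C6 and C1 to C4, and a single bond joins C9 to C4. The chlorine atom sits on C9, an inner carbon of the diene, and C4, the other inner carbon, bears one hydrogen. The diene ends are C6 and C1. Each bears one hydrogen, and the methylene carbon stands between them, bonded to both. C6 is the end next to the chlorine-bearing carbon. In `[CH:5]#[C:2]C#N` a triple bond joins C2 to C5; C2 bears the cyano group, and C5, the terminal carbon, bears one hydrogen. Two bonds form: C6-C2 joins the diene end next to the chlorine-bearing carbon to the cyano-bearing alkyne carbon, and C1-C5 joins the other diene end to the terminal alkyne carbon. In the same step C6-C9 drops to a single bond, C4-C1 drops to a single bond, C9-C4 rises to a double bond, and C2-C5 drops to a double bond. At the saddle point the reacting atoms C1, C4, C9, C6, C2 and C5 form a ring of six atoms. What is new in the product `N#C[C:2]1=[CH:5][C@@H:1]2[CH:4]=[C:9](Cl)[C@H:6]1C2` is a bicyclic skeleton: the methylene carbon now bridges C1 and C6, two saturated carbons that each keep one hydrogen, and the chlorine atom and the cyano group each stand on a carbon of a separate alkene. In this class two molecules meet at the saddle point; level, geometries and harmonic frequencies: B3LYP-D3(BJ)/def2-SVP, gas phase; both barriers count from the separated molecules. Zero-point energy is what a molecule's vibrations keep at absolute zero; a barrier takes in its change from starting point to saddle point. A correction of +1.2 kcal/mol leads from 11.3 kcal/mol in electronic energy to 12.5 kcal/mol with zero-point energy. Four in five of 78 counted reactions of the class show a correction from +0.6 kcal/mol to +1.2 kcal/mol, median +1.0 kcal/mol. Among these reactions a correction of +1.0 kcal/mol brought the electronic barrier to the one with zero-point energy, within a margin of 0.4 kcal/mol, in at least four cases in five. This reaction's own sum, 12.3 kcal/mol, misses the computed 12.5 kcal/mol by 0.2 kcal/mol: inside the margin.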